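`COC(=O)[N-:9][N+:7](C)=[CH2:8].CS[C:3]#[C:5]C`

Bonds C8-C3 and N9-C5 have to be made in `COC(=O)[N-:9][N+:7](C)=[CH2:8].CS[C:3]#[C:5]C>>COC(=O)[N:9]1[N:7](C)[CH2:8][C:3](SC)=[C:5]1C`.

As drawn, from left to right, this step is a 1,3-dipolar cycloaddition of an azomethine imine to an alkyne.

What is on the left? The first reactant is an open chain. Its methylene end, C8, is double-bonded to N7, which carries a methyl group and the positive formal charge. N7 is bonded to N9, which carries a methoxycarbonyl group and the negative formal charge. The second reactant is an alkyne with one group on each carbon: a methylthio group on C3 and a methyl group on C5.

What is on the right? There is one neutral molecule, a ring of five atoms that holds two adjacent nitrogens and one carbon-carbon double bond. In it, C8 is a methylene group between N7 and C3, and N9 and N7 carry no formal charge.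

What is lost? No pair of bonded atoms comes apart. C8-N7 drops to a single bond, and the triple bond C3-C5 is a double bond on the product side, with C3 and C5 still holding their methylthio and methyl groups.

Reaction energies are differences between the separate, relaxed molecules of the two sides; all energies are electronic energies in the gas phase; one set of geometries, optimised at B3LYP-D3(BJ)/def2-SVP, serves both levels.

At B3LYP/def2-SVP this step's reaction energy is -59.1 kcal/mol; at B3LYP-D3(BJ)/def2-SVP it is -68.4 kcal/mol: a shift of -9.3 kcal/mol.

Over 137 counted steps of this class, the shift has a median of -7.9 kcal/mol, eight of ten from -9.4 kcal/mol to -6.8 kcal/mol; this step is among those counted and lies inside that span.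

For a further step of this class, the reaction energy at B3LYP-D3(BJ)/def2-SVP is estimated as the one at B3LYP/def2-SVP less 7.9 kcal/mol, usually to within 1.5 kcal/mol (how far the span above reaches from its median); the margin tells how well the one level can stand in for the other in this class, not how accurate either is.

On this step: -59.1 kcal/mol less 7.9 kcal/mol gives -67.0 kcal/mol, where B3LYP-D3(BJ)/def2-SVP gives -68.4 kcal/mol; the difference, 1.4 kcal/mol, is inside the margin.

How often such an estimate holds was counted on some computed cases of the class; for further cases it may hold less often.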